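Drawn out, `C/[N:1]=[C:9](\C1CC1)[CH-:4][N+:8]#[C:2]c1ccccc1>>C[n:1]1[c:9](C2CC2)[cH:4][n:8][c:2]1-c1ccccc1` has no bond to break and one to make, C2-N1. On the left the chain runs N1, C9, C4, N8, C2, so joining its two ends closes a ring, and in the product that ring holds five atoms. N8 carries the formal positive charge and C4 the formal negative one, while N1 bears the methyl group, C9 the cyclopropyl group and C2 the phenyl group. The order of other bonds shifts around the ring as well: C4-C9 gains double-bond character, C9-N1 drops to a single bond, and C2-N8, drawn triple on the left, ends as a ring bond.

As drawn, from left to right, this step is a ring closure of a C-imidoyl nitrile ylide to an imidazole.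

What I want to pin down for later is what "the barrier" of this one saddle point means. How high is it? Which number do I get when I swap the kind of energy? Which when I swap the level on the same structures? Does the choice of standard state move it?

Ground rule for everything below: unless something else is named, barriers are counted from the reactant at its lowest located minimum and given in electronic energy, in the gas phase, at ωB97M-V/def2-TZVP//B3LYP-D3(BJ)/def2-SVP. From the optimised saddle point and the reactant, the closure has a barrier of 2.4 kcal/mol in electronic energy above the reactant at its lowest located minimum at ωB97M-V/def2-TZVP//B3LYP-D3(BJ)/def2-SVP in the gas phase. That is the reference figure for these notes.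

Next comes the ladder of energy kinds, one rung at a time. Adding zero-point energy, the step shows a barrier of 2.0 kcal/mol in electronic energy with zero-point energy above the reactant at its lowest located minimum at ωB97M-V/def2-TZVP//B3LYP-D3(BJ)/def2-SVP in the gas phase. Moving on to enthalpy, the step has a barrier of 1.7 kcal/mol in enthalpy above the reactant at its lowest located minimum at ωB97M-V/def2-TZVP//B3LYP-D3(BJ)/def2-SVP in the gas phase. The harmonic free energy comes out as a barrier of 2.1 kcal/mol in free energy (harmonic, 1 atm) above the reactant at its lowest located minimum at ωB97M-V/def2-TZVP//B3LYP-D3(BJ)/def2-SVP in the gas phase. With the low modes after Grimme, the closure shows a barrier of 2.3 kcal/mol in free energy (low modes after Grimme, 1 atm) above the reactant at its lowest located minimum at ωB97M-V/def2-TZVP//B3LYP-D3(BJ)/def2-SVP in the gas phase. A standard state is the reference concentration, for dissolved species, at which a free energy is quoted. Switching the standard state in the harmonic free energy, the step carries a barrier of 2.1 kcal/mol in free energy (harmonic, 1 M) above the reactant at its lowest located minimum at ωB97M-V/def2-TZVP//B3LYP-D3(BJ)/def2-SVP in the gas phase. With the low modes after Grimme on that same standard state, the closure carries a barrier of 2.3 kcal/mol in free energy (low modes after Grimme, 1 M) above the reactant at its lowest located minimum at ωB97M-V/def2-TZVP//B3LYP-D3(BJ)/def2-SVP in the gas phase.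

Now back to the electronic energy and the other levels, keeping the structures fixed. Level after level on the same structures (the saddle point and the minima on both sides, from B3LYP-D3(BJ)/def2-SVP), the barrier in electronic energy above the reactant at its lowest located minimum in the gas phase reads 1.5 kcal/mol at B3LYP-D3(BJ)/def2-SVP, 1.4 kcal/mol at M06-2X/def2-TZVP, 1.2 kcal/mol at PBE0-D3(BJ)/def2-TZVP, 2.6 kcal/mol at ωB97X-D/6-311+G(d,p) and 2.4 kcal/mol at ωB97M-V/def2-TZVP. Each shift is worth writing down on its own, counted against the level that made the geometries. Taking them in turn, going from B3LYP-D3(BJ)/def2-SVP to M06-2X/def2-TZVP//B3LYP-D3(BJ)/def2-SVP, in electronic energy in the gas phase, moves the barrier, counted from the reactant at its lowest located minimum, by 0.1 kcal/mol: the two values count as about the same. Next, going from B3LYP-D3(BJ)/def2-SVP to PBE0-D3(BJ)/def2-TZVP//B3LYP-D3(BJ)/def2-SVP, in electronic energy in the gas phase, moves the barrier, counted from the reactant at its lowest located minimum, by 0.3 kcal/mol: the two values count as about the same. Third, going from B3LYP-D3(BJ)/def2-SVP to ωB97X-D/6-311+G(d,p)//B3LYP-D3(BJ)/def2-SVP, in electronic energy in the gas phase, raises the barrier, counted from the reactant at its lowest located minimum, by 1.1 kcal/mol.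

That leaves where the step leads, the imidazole. The step carries a reaction energy that comes to -61.7 kcal/mol in electronic energy between the minima at the two ends of the path at B3LYP-D3(BJ)/def2-SVP in the gas phase. It also carries a reaction energy that comes to -68.6 kcal/mol in electronic energy between the minima at the two ends of the path at ωB97M-V/def2-TZVP//B3LYP-D3(BJ)/def2-SVP in the gas phase.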